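`C[N+:5]([CH-:6][C:3](C1CCC1)=[CH2:1])=[CH2:2]>>C[N:5]1[CH:6]=[C:3](C2CCC2)[CH2:1][CH2:2]1`

`CO[C:3](=[CH2:1])[CH-:6][N+:5](C)=[CH2:2]>>CO[C:3]1=[CH:6][N:5](C)[CH2:2][CH2:1]1`

The pair shown is made of two reactions of a single class: from left to right as drawn, a 1,5-electrocyclisation of a C-vinyl azomethine ylide each time.

Same in both reactions: the left-hand side is an open five-atom chain running C1, C3, C6, N5, C2, with a methyl group on N5. The chain has two double bonds, one between C1 and C3 at one end and one between N5 and C2 at the other, with a positive formal charge on N5 and a negative one on C6. The right-hand side of each reaction is an uncharged five-membered ring holding one nitrogen and one carbon-carbon double bond.

Bond changes, once for both members: C1-C2 forms, joining the chain ends and closing the ring. C3-C1 drops to a single bond. N5-C2 drops to a single bond. C6-C3 rises to a double bond. The formal charges on N5 and C6 are gone on the right-hand side.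

The one group that differs: the cyclobutyl member has a cyclobutyl ring on C3, attached through one of its carbons, and the methoxy member has a methoxy group there, attached through its oxygen. On the left-hand side this group stands on C3, an atom whose bonds change, and C3 is next to C1, one end of the new bond. On the right-hand side C3 is a ring atom, and the group stands on it outside the ring.

Both reaction energies are defined alike: the difference between the reactant and the product, each at its lowest located minimum, with the left-hand side subtracted; reactants and products keep their gas-phase structures, and the solvent model is applied to these in a single-point calculation; two reaction energies within 1.0 kcal/mol of each other are too close to call; otherwise the more negative one is named as the lower; the reaction energies compared are electronic ones, from the single level B3LYP-D3(BJ)/def2-SVP.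

The cyclobutyl member has a reaction energy of -39.6 kcal/mol in the gas phase, the methoxy member one of -35.0 kcal/mol; the difference comes to 4.6 kcal/mol, and the lower value belongs to the cyclobutyl member.

For the reaction energy in a conductor-like polarizable continuum model of toluene the calculation returns -38.5 kcal/mol for the cyclobutyl member and -34.1 kcal/mol for the methoxy member; the difference comes to 4.4 kcal/mol, and the lower value belongs to the cyclobutyl member.

On paper, the methoxy member's reaction forwards and the cyclobutyl member's backwards add up to an exchange, whose energy is the methoxy member's reaction energy less the cyclobutyl member's.

Between the gas phase and the conductor-like model of toluene the shifts in reaction energy are +1.1 kcal/mol for the cyclobutyl member, +0.9 kcal/mol for the methoxy member; with its sign, the difference is +4.6 kcal/mol before and +4.4 kcal/mol after the change, 0.2 kcal/mol apart.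

For this class the count runs over 122 pairs, which draw on 78 reactions: a pair's difference changes by a median of 0.4 kcal/mol, against 0.9 kcal/mol for a reaction energy alone, both as sizes; in eight pairs out of ten the change is 0.7 kcal/mol or less; of 107 pairs with a lower member in the gas phase, that member is still the lower in the conductor-like model of toluene in 100, the other one in none, and the call is too close in 7; that count includes this pair.

Given a further pair from this class, take the difference in the conductor-like model of toluene to be its value in the gas phase: within 0.7 kcal/mol of that value eight times out of ten; the lower member stays the lower in 100 of 107 pairs that can be ranked; the 0.4 kcal/mol of a difference compares with 0.9 kcal/mol for a reaction energy on its own: at least double; the counts compare one setting with the other and give no verdict on the continuum model.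

This pair: a change of 0.2 kcal/mol in the difference, within the 0.7 kcal/mol that covers eight pairs in ten; the ranking is the same both times: the cyclobutyl member lies lower in the gas phase and in the conductor-like model of toluene.

How often such an estimate holds was counted on some computed cases of the class; for further cases it may hold less often.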